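If a cyanomethyl group on an alkyne carbon is swapped for an oxazol-2-yl group, what happens to the barrier to closing the ring? Start with the cyanomethyl case as drawn: `c1ccc([C:7]#[N+:4][CH2-:9])cc1.C[C:5]#[C:6]CC#N>>C[C:5]1=[C:6](CC#N)[CH2:9][N:4]=[C:7]1c1ccccc1`. The other alkyne is `C[C:5]#[C:6]c1ncco1`, and with the same partner, `[CH2-:9][N+:4]#[C:7]c1ccccc1`, it gives `C[C:5]1=[C:6](c2ncco2)[CH2:9][N:4]=[C:7]1c1ccccc1`. In each case two bonds form, C7-C5 and C9-C6. The new ring in the drawn product has five atoms.

The group that varies stands on C6, an atom that gains a bond in this step. The methyl group on C5 stays put, and nothing else differs between the two reactions. Does a change right on a reacting carbon reach the barrier at all, and in which direction?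

Throughout, unless something else is named, barriers are counted from the complex of the two partners and given in electronic energy, in the gas phase, at ωB97M-V/def2-TZVP//B3LYP-D3(BJ)/def2-SVP. Going from the cyanomethyl member to the oxazol-2-yl member lowers the barrier in electronic energy above the complex of the two partners at ωB97M-V/def2-TZVP//B3LYP-D3(BJ)/def2-SVP in the gas phase by 2.7 kcal/mol, from 15.1 kcal/mol to 12.4 kcal/mol.

Now to the transition states, bond by bond. The bond to ask about is C9-C6, at the carbon that carries the changed group, and then C7-C5, at the other alkyne carbon. By bond order is meant the Wiberg bond order in the IAO basis, at B3LYP-D3(BJ)/def2-SVP. Is one new bond further on than the other in the cyanomethyl member? In the calculation, at the transition state of the cyanomethyl member, C9-C6 and C7-C5 are about equally far along. The oxazol-2-yl member gets that question too, and here C7-C5 and C9-C6 are about equally far along at the transition state of the oxazol-2-yl member. Set side by side, the two members are about the same in the mean share of their change in bond order that the two forming bonds have made, the share of its change in bond order that C7-C5 has made, the share of its change in bond order that C9-C6 has made and the synchronicity, all at the transition state.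

Where on the path does the saddle point sit? The computed paths place it clearly: the transition state is early in both members.

Then the far end of the path, with the finished ring in place: the reaction energy in electronic energy between the minima at the two ends of the path at ωB97M-V/def2-TZVP//B3LYP-D3(BJ)/def2-SVP in the gas phase for the cyanomethyl member, -88.6 kcal/mol, is higher than that for the oxazol-2-yl member, -90.9 kcal/mol.

One more look at the two barriers, this time with the method used for the geometries. The cyanomethyl member has a barrier for the cyanomethyl member of 13.4 kcal/mol in electronic energy above the complex of the two partners at B3LYP-D3(BJ)/def2-SVP in the gas phase. The oxazol-2-yl member has a barrier for the oxazol-2-yl member of 11.8 kcal/mol in electronic energy above the complex of the two partners at B3LYP-D3(BJ)/def2-SVP in the gas phase.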